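`C/[CH:2]=[CH:5]/[CH:1]=[CH2:4].O=C1C[C:6](=[CH2:7])C(=O)O1`

You ask: when only the group on C2 changes across five reactions of one kind, what goes along with the barrier?

Start with the ring of atoms in which the bonds change. Six atoms make it up at the transition state: C2, C5, C1 and C4 from the diene, C7 and C6 from the second molecule. Take the methyl member as the model: `C/[CH:2]=[CH:5]/[CH:1]=[CH2:4].O=C1C[C:6](=[CH2:7])C(=O)O1>>C[C@H:2]1[CH:5]=[CH:1][CH2:4][CH2:7][C@:6]12CC(=O)OC2=O`. The diene `[CH2:4]=[CH:1]/[CH:5]=[CH:2]/C` has its double bonds at C5-C2 and C4-C1, and a single bond joins C1 to C5. The second molecule, `[CH2:7]=[C:6]1CC(=O)OC1=O`, has a double bond at C7-C6. C7 is a methylene end, and C6 belongs to a five-membered ring that also holds two carbonyl groups and a ring oxygen. Two bonds form, C4-C7 and C2-C6. C1-C5 rises to a double bond, while C4-C1, C5-C2 and C7-C6 each drop to a single bond. The product, `C[C@H:2]1[CH:5]=[CH:1][CH2:4][CH2:7][C@:6]12CC(=O)OC2=O`, has a new six-membered ring, and C6 stands in both of its rings.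

Now look at what differs. The second molecule is the same throughout, and only the diene changes: `[CH2:4]=[CH:1]/[CH:5]=[CH:2]/C` in the methyl member, `[CH2:4]=[CH:1]/[CH:5]=[CH:2]/OC` in the methoxy member, `[CH2:4]=[CH:1]/[CH:5]=[CH:2]/Br` in the bromo member, `[CH2:4]=[CH:1]/[CH:5]=[CH:2]/[N+](=O)[O-]` in the nitro member and `[CH2:4]=[CH:1]/[CH:5]=[CH:2]/SC` in the methylthio member. In each one the group sits directly on C2, a reacting atom, the diene end that meets C6. The other diene end, C4, carries only hydrogens and meets C7. The atom joined to C2 is carbon in the methyl member, oxygen in the methoxy member, bromine in the bromo member, nitrogen in the nitro member and sulfur in the methylthio member. The methoxy and methylthio members make a pair as drawn: each group reaches C2 through one atom that also carries a methyl group. The nitro member is the one drawn with formal charges, plus on nitrogen and minus on one oxygen.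

How high is the climb for each member? Unless something else is named, an energy here is an electronic energy at ωB97M-V/def2-TZVP on geometries from B3LYP-D3(BJ)/def2-SVP in the gas phase, and a barrier is counted from the separated molecules. In rising order of the barrier in electronic energy above the separated molecules at ωB97M-V/def2-TZVP//B3LYP-D3(BJ)/def2-SVP in the gas phase: the methylthio member, 10.6 kcal/mol; the methoxy member, 11.8 kcal/mol; the methyl member, 15.0 kcal/mol; the bromo member, 16.3 kcal/mol; the nitro member, 17.7 kcal/mol. That spans a range of 7.1 kcal/mol between the lowest and the highest value of the barrier in electronic energy above the separated molecules at ωB97M-V/def2-TZVP//B3LYP-D3(BJ)/def2-SVP in the gas phase in the series.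

Now take one other quantity at a time, beginning with the reaction energy. In rising order of the reaction energy in electronic energy between the separate, relaxed molecules of the two sides at ωB97M-V/def2-TZVP//B3LYP-D3(BJ)/def2-SVP in the gas phase: the bromo member, -46.7 kcal/mol; the methylthio member, -45.5 kcal/mol, and the nitro member, -45.4 kcal/mol, and the methyl member, -44.9 kcal/mol, about the same; the methoxy member, -42.4 kcal/mol. Does the reaction energy go along with the barrier here?

Among the five members, in five of the seven pairs that differ in both, the lower barrier in electronic energy above the separated molecules at ωB97M-V/def2-TZVP//B3LYP-D3(BJ)/def2-SVP in the gas phase goes with the higher reaction energy between the separate, relaxed molecules of the two sides, in the other two with the lower: the two do not go one way together; in three further pairs the barrier differs though the reaction energy does not.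

Next comes the transition state itself. For what is said on its bonds, by bond order is meant the Wiberg bond order in the IAO basis, at B3LYP-D3(BJ)/def2-SVP. Where on the path does it stand? The transition state is early in all five members. How far has each new bond come? In the methyl member, C4-C7 stands at 48% of its change in bond order at the transition state of the methyl member, and C2-C6 stands at 21% of its change in bond order. In the nitro member, C4-C7 stands at 46% of its change in bond order at the transition state of the nitro member, and C2-C6 stands at 22% of its change in bond order. In the methylthio member, C4-C7 stands at 49% of its change in bond order at the transition state of the methylthio member, and C2-C6 stands at 15% of its change in bond order. How evenly do the two bonds change across the five? In rising order of the synchronicity at the transition state: the methylthio member, 0.48, and the methoxy member, 0.50, about the same; the bromo member, 0.61, and the methyl member, 0.61, and the nitro member, 0.65, about the same.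

The group stands on C2, and the next thing to ask about is the distance across to C6, set beside the distance at the other diene end. The optimised structures have 2.04 Å for C4-C7 and 2.62 Å for C2-C6 at the transition state of the methyl member, and 2.03 Å for C4-C7 and 2.67 Å for C2-C6 at the transition state of the methoxy member. Beside these stand 2.04 Å for C4-C7 and 2.59 Å for C2-C6 at the transition state of the bromo member, and 2.06 Å for C4-C7 and 2.53 Å for C2-C6 at the transition state of the nitro member. Then comes 2.02 Å for C4-C7 and 2.74 Å for C2-C6 at the transition state of the methylthio member. Does the C2-C6 distance go along with the barrier?

Among the five members, in every pair that differs in both, the lower barrier in electronic energy above the separated molecules at ωB97M-V/def2-TZVP//B3LYP-D3(BJ)/def2-SVP in the gas phase goes with the longer C2-C6 distance at the transition state; in one further pair the barrier differs though that distance does not.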